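How far does the barrier of the step below differ from level to level when the saddle point and the minima stay as optimised at one level?

The step is `COC[C:3](=[CH2:4])[CH2:6][O:7][C:5](SC)=[S:2]>>COC[C:3]([CH2:4][S:2][C:5](SC)=[O:7])=[CH2:6]`. On the left, C6 is a methylene carbon that carries O7 and is bonded to C3. C3 carries a methoxymethyl group and a double bond to C4, a methylene end. O7 is bonded to C5, and C5 carries a methylsulfanyl group and a double bond to S2. Reading across to the right, the new bond S2-C4 forms and O7-C6 breaks. C5-O7 rises to a double bond and S2-C5 drops to a single bond. C6-C3 rises to a double bond and C3-C4 drops to a single bond.

The step drawn here, read from left to right, is a concerted [3,3] rearrangement of an O-allylic thiono compound to the S-allylic thiolo compound.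

The saddle point and the minima on both sides were optimised at B3LYP-D3(BJ)/def2-SVP, and every other level here is a single point on those geometries. In the optimised saddle point, the reacting atoms form a ring of six atoms, a boat. How high is the barrier at each level? What reaction energy does each level give? And how large is each shift against the level of the optimisation?

The level is B3LYP-D3(BJ)/def2-SVP in the gas phase and the energies are given in electronic energy, unless something else is named; a barrier is counted from the reactant at its lowest located minimum. The reference value is a barrier of 26.7 kcal/mol in electronic energy above the reactant at its lowest located minimum at B3LYP-D3(BJ)/def2-SVP in the gas phase. The first single point yields a barrier of 31.8 kcal/mol in electronic energy above the reactant at its lowest located minimum at M06-2X/6-311+G(d,p)//B3LYP-D3(BJ)/def2-SVP in the gas phase. A second single point comes to a barrier of 27.2 kcal/mol in electronic energy above the reactant at its lowest located minimum at PBE0-D3(BJ)/def2-TZVP//B3LYP-D3(BJ)/def2-SVP in the gas phase. The last two levels share one functional and differ in basis set. One of this pair gives a barrier of 29.8 kcal/mol in electronic energy above the reactant at its lowest located minimum at ωB97X-D/6-311+G(d,p)//B3LYP-D3(BJ)/def2-SVP in the gas phase. The other gives a barrier of 30.6 kcal/mol in electronic energy above the reactant at its lowest located minimum at ωB97X-D/def2-TZVP//B3LYP-D3(BJ)/def2-SVP in the gas phase.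

Now the reaction energies, in the same order. The reference value here is a reaction energy of -12.9 kcal/mol in electronic energy between the separate, relaxed molecules of the two sides at B3LYP-D3(BJ)/def2-SVP in the gas phase. The first single point yields a reaction energy of -13.2 kcal/mol in electronic energy between the separate, relaxed molecules of the two sides at M06-2X/6-311+G(d,p)//B3LYP-D3(BJ)/def2-SVP in the gas phase. The second comes to a reaction energy of -16.6 kcal/mol in electronic energy between the separate, relaxed molecules of the two sides at PBE0-D3(BJ)/def2-TZVP//B3LYP-D3(BJ)/def2-SVP in the gas phase. The third gives a reaction energy of -15.7 kcal/mol in electronic energy between the separate, relaxed molecules of the two sides at ωB97X-D/6-311+G(d,p)//B3LYP-D3(BJ)/def2-SVP in the gas phase. The fourth gives a reaction energy of -16.3 kcal/mol in electronic energy between the separate, relaxed molecules of the two sides at ωB97X-D/def2-TZVP//B3LYP-D3(BJ)/def2-SVP in the gas phase.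

That leaves the shifts of the barrier, again level by level. For the first single point, in electronic energy in the gas phase, the change from B3LYP-D3(BJ)/def2-SVP to M06-2X/6-311+G(d,p)//B3LYP-D3(BJ)/def2-SVP raises the barrier, counted from the reactant at its lowest located minimum, by 5.1 kcal/mol. For the second, in electronic energy in the gas phase, the change from B3LYP-D3(BJ)/def2-SVP to PBE0-D3(BJ)/def2-TZVP//B3LYP-D3(BJ)/def2-SVP moves the barrier, counted from the reactant at its lowest located minimum, by 0.5 kcal/mol, which counts as about the same. For the third, in electronic energy in the gas phase, the change from B3LYP-D3(BJ)/def2-SVP to ωB97X-D/6-311+G(d,p)//B3LYP-D3(BJ)/def2-SVP raises the barrier, counted from the reactant at its lowest located minimum, by 3.1 kcal/mol. For the fourth, in electronic energy in the gas phase, the change from B3LYP-D3(BJ)/def2-SVP to ωB97X-D/def2-TZVP//B3LYP-D3(BJ)/def2-SVP raises the barrier, counted from the reactant at its lowest located minimum, by 3.9 kcal/mol.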